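`[Cu:3]<-1(<-[P:4](C)(c2ccccc2)C)([B:1]2OC(C)(C(C)(O2)C)C)<-[CH:2](=[CH2:5]1)C(c1[nH]c2c(c1/C=c1\[nH]c(c(=C)[nH]c1=O)=O)cccc2)(C)C`

The organic partner is a terminal alkene held side-on on Cu3 through C2 and C5. C2 carries a quaternary carbon with two methyl groups and an indole unit, and that indole bears, through a one-carbon alkene link, a six-membered ring with two amide groups and a methylidene group. The step, from this boryl copper alkene complex to the alkyl copper product, reads `[Cu:3]<-1(<-[P:4](C)(c2ccccc2)C)([B:1]2OC(C)(C(C)(O2)C)C)<-[CH:2](=[CH2:5]1)C(c1[nH]c2c(c1/C=c1\[nH]c(c(=C)[nH]c1=O)=O)cccc2)(C)C>>[Cu:3]([C@H:2](C(C)(c1[nH]c2ccccc2c1/C=c1\[nH]c(c([nH]c1=O)=C)=O)C)[CH2:5][B:1]1OC(C)(C)C(O1)(C)C)<-[P:4](C)(c1ccccc1)C`. At the start Cu3 holds dimethylphenylphosphine, and a pinacol boryl group sits on Cu3 through B1. In kind, the step is an insertion of an alkene into a copper-boron bond that leaves copper on the inner carbon. As the drawing has it, C5-B1 forms while Cu3-B1 and Cu3-C5 break. The direction of addition was set by the drawing and not found by the calculation, and the direction with Cu3 on C5 is not told here. No other reactive group of the molecule was examined. The source of both energies and geometries is OrbMol v2, a neural network potential; OrbMol v2 was fitted to ωB97M-V/def2-TZVPD, and a small network trained at this level on similar steps corrected both geometries and energies. All three points were treated with paired spins, as a singlet.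

The forecaster was given the drawing, the kind of step, the method and a note on the starting form, and no number. The forecaster read the alkene as unactivated and monosubstituted, and it reasoned that the quaternary centre on C2 left the open terminal carbon C5 to boron while copper stayed on C2. It pictured a four-centre, in-plane migration in which the electron-rich boryl group attacked the empty antibonding orbital of the alkene while, it mistakenly supposed, the empty p orbital on boron began to accept density from the copper-boron bond; that sigma bond is orthogonal to the p orbital and donates to the alkene instead. It judged the phosphine a fairly small, moderate donor that kept copper electron-rich and neither strongly helped nor strongly hindered the step. It expected the migratory aptitude of the boryl group to favour a low barrier, yet it reasoned that the missing acceptor substituent, and the pressure of the quaternary centre against the phosphine and the pinacol methyls as C2 pyramidalised, placed the barrier slightly above that of a simple terminal alkene. It reasoned that strong carbon-boron and copper-carbon sigma bonds, gained for a weak side-on hold and a copper-boron bond, made the step clearly downhill, with strain at the crowded secondary alkyl copper trimming the gain somewhat. The forecaster also expected an early saddle point, given the exothermicity, with the copper-boron bond stretching only modestly.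

The measure is gas-phase electronic energy, from the first minimum. The calculation places a saddle point 11.8 kcal/mol above the start. The barrier comes from one starting conformer. The guess for the barrier, 12.0 kcal/mol, proved 0.2 kcal/mol too high. The second minimum sits 23.3 kcal/mol below the first. The profile gives 35.1 kcal/mol for the reverse step. On the end minus the start the forecaster named -22.0 kcal/mol, which is 1.3 kcal/mol too high. The lengths follow the bonds around Cu3 and the alkene. Cu3-B1 is 2.03 Å before the step and 2.06 Å in the transition state. The guess for Cu3-B1 in the transition state, 2.14 Å, turned out 0.08 Å too long. At the saddle point Cu3-C5 reads 1.98 Å; it is 2.02 Å before the step and 2.87 Å after the step. Before the step Cu3-C2 is 2.09 Å, at the transition state 2.00 Å, after the step 1.97 Å. C2-C5 goes from 1.39 Å through 1.48 Å at the transition state to 1.55 Å. At the saddle point Cu3-P4 comes to 2.16 Å; it is 2.24 Å before the step and 2.21 Å after the step. After the step C5-B1 is 1.56 Å. No length is given for C5-B1 at the saddle, where the method is less sure.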